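`C/[N:8]=[N+:1](\C)[N-:7]C.C[C:3]#[CH:5]`

Bonds to make: N8-C5 and N7-C3, reading `C/[N:8]=[N+:1](\C)[N-:7]C.C[C:3]#[CH:5]>>C[N:8]1[N:1](C)[N:7](C)[C:3](C)=[CH:5]1`. The step drawn here, read from left to right, is a 1,3-dipolar cycloaddition of an azimine to an alkyne. The left side is two molecules. One is the azimine, an open chain of three nitrogens, N8, N1 and N7, each carrying a methyl group, with a formal plus on N1 and a formal minus on N7. The other is propyne, with its triple bond between C3 and C5: C3 carries the methyl group and C5 the terminal hydrogen. The right side is one neutral molecule, a five-membered ring closed from those three nitrogens and two carbons, with the formal charges gone. N8-N1 drops from a double to a single bond, and C5-C3 drops from a triple to a double bond, the one multiple bond in the ring. Nothing breaks outright: no atom leaves. The level is B3LYP-D3(BJ)/def2-SVP in the gas phase, for geometries and harmonic frequencies too; the class is one in which two molecules become one; a reaction energy here is the product side's energy less the reactant side's, taken between the separate, relaxed molecules of the two sides; 298.15 K, every species an ideal gas at 1 atm. For this step the calculation gives a reaction energy of -52.5 kcal/mol in electronic energy and of -36.2 kcal/mol in free energy: its correction is +16.3 kcal/mol. The entropy term alone comes to +13.2 kcal/mol: the product is one molecule where two moved and turned freely, and that motion is now vibration; beside the entropy term stands +3.1 kcal/mol of zero-point energy and thermal enthalpy. Over all 22,021 computed steps in which two molecules become one, whatever their class, none larger than 28 non-hydrogen atoms, the correction has a median of +18.1 kcal/mol, and four in five lie between +16.1 kcal/mol and +19.7 kcal/mol; where no class is known, add 18.1 kcal/mol to the electronic reaction energy and keep a margin of 2.0 kcal/mol. That margin comes from the classes counted, most of them cycloadditions, and does not hold for every class: many steps that join two molecules add only about 15 kcal/mol. Set apart as this class, 413 counted steps show a median correction of +17.3 kcal/mol, with +15.5 kcal/mol to +18.9 kcal/mol for four in five; the step told here stands inside that range. The reaction energy in free energy of a further step of this class is estimated by its electronic reaction energy plus 17.3 kcal/mol, the margin being 1.8 kcal/mol, that range's farthest reach from its median; the margins told here describe the correction's spread, not the reaction energy's accuracy. The coarser rule, worked on this step, gives -34.4 kcal/mol where the calculation has -36.2 kcal/mol: 1.8 kcal/mol apart, inside the coarser rule's margin of 2.0 kcal/mol. The class's rule on this step: -52.5 kcal/mol plus 17.3 kcal/mol gives -35.2 kcal/mol, 1.0 kcal/mol from the computed -36.2 kcal/mol, inside the class's margin of 1.8 kcal/mol; of the two the class's rule lands nearer.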